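Methyl groups stand on three of the reacting atoms in `C/[CH:2]=[N+:6](/C)[O-:4].C/[N:1]=[CH:7]/CC(F)F>>C[C@H:2]1[N:6](C)[O:4][C@H:7](CC(F)F)[N:1]1C`: on C2 and N6 of the nitrone and on N1 of the imine. C2 also carries a hydrogen, and C7 of the imine carries a hydrogen and a difluoroethyl group, whose methylene end is bound to C7 and whose other carbon bears both fluorines.

The step drawn here, read from left to right, is a 1,3-dipolar cycloaddition of a nitrone to an imine.

In the nitrone, C2 is doubly bonded to N6, which bears the formal positive charge, and O4, singly bonded to N6, bears the formal negative charge. In the imine, the double bond joins N1 to C7. Two bonds form, C2-N1 and O4-C7: the nitrone carbon joins the imine nitrogen, and the nitrone oxygen joins the imine carbon. C2-N6 drops to a single bond, and N1-C7 drops to a single bond. The product carries no formal charges; it is a five-membered ring in which C2 and C7 are both drawn as defined stereocentres. At the saddle point the reacting atoms form a ring of five atoms, in the exo shape.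

All barriers rest on electronic energies from B3LYP-D3(BJ)/def2-SVP; nothing was optimised in a solvent model: the gas-phase geometries are kept, and the energy in such a model is computed on them as they are; barriers are heights above the separated molecules. This step's barrier is 14.0 kcal/mol in the gas phase and 16.2 kcal/mol in a conductor-like polarizable continuum model of toluene, a shift of +2.2 kcal/mol with the change of medium. With 63 steps of this class counted, this change of medium moves the barrier by +1.9 kcal/mol in the median; +1.2 kcal/mol to +2.5 kcal/mol covers eight of ten steps; this step belongs to those counted and lies within that span. When a further step of the class is taken up, to get the barrier in the conductor-like model of toluene, add 1.9 kcal/mol to the one in the gas phase; the margin on that is 0.7 kcal/mol (so far does the span reach from its median); such a margin leaves the continuum model's own error aside. On the present step 14.0 kcal/mol plus 1.9 kcal/mol comes out at 15.9 kcal/mol; in the conductor-like model of toluene the calculation finds 16.2 kcal/mol; the two lie 0.3 kcal/mol apart, inside the margin; with nothing added the gap would be 2.2 kcal/mol.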